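Two bonds to make and one to break, read from `C1CO[B:1]([CH2:6][CH:8]=[CH2:3])O1.[CH2:5]=[O:2]>>C1CO[B:1]([O:2][CH2:5][CH2:3][CH:8]=[CH2:6])O1`: C3-C5 and B1-O2 form, and C6-B1 breaks. The step drawn here, read from left to right, is an allylboration of an aldehyde.

The left side has two molecules. One is `[CH2:3]=[CH:8][CH2:6][B:1]1OCCO1`, a boron ester of ethylene glycol, in which boron sits in a five-membered ring with two oxygens and two methylene carbons and also carries an allyl group. In that allyl group, C6 is the methylene carbon on boron, C8 is the middle carbon with one hydrogen, and C3 is the end methylene carbon, double-bonded to C8. The other molecule is `[CH2:5]=[O:2]`, formaldehyde: C5 bears two hydrogens and a double bond to O2, with no carbon group on it. The right side has one molecule, `[CH2:6]=[CH:8][CH2:3][CH2:5][O:2][B:1]1OCCO1`. Its boron, B1, has three oxygens around it: the two of the ring and O2. O2 carries a chain of four carbons, running C5, C3, C8, C6. O2-C5 drops to a single bond. C3-C8 drops to a single bond, and C8-C6 rises to a double bond. C6, the carbon that was on boron, is now the end methylene carbon of that chain.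

Reaction energies are differences between the separate, relaxed molecules of the two sides; the energies are electronic, in the gas phase; both levels are run on one set of geometries, from B3LYP-D3(BJ)/def2-SVP. This step's reaction energy is -49.0 kcal/mol at B3LYP-D3(BJ)/def2-SVP and -46.7 kcal/mol at ωB97M-V/def2-TZVP: the reaction energy shifts by +2.3 kcal/mol. Among the 98 steps counted for this class, the median shift is +2.0 kcal/mol, with eight of ten between +0.6 kcal/mol and +2.9 kcal/mol; this step is among those counted and lies inside that span. For a further step in this class, the reaction energy at ωB97M-V/def2-TZVP is estimated as the one at B3LYP-D3(BJ)/def2-SVP plus 2.0 kcal/mol, allowing 1.4 kcal/mol, that span's farthest reach from its median; that margin is on the change of level alone. This step by the rule: -49.0 kcal/mol plus 2.0 kcal/mol comes to -47.0 kcal/mol; the value computed at ωB97M-V/def2-TZVP is -46.7 kcal/mol; the difference, 0.3 kcal/mol, is inside the margin.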